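What barrier, what lengths of the forming bonds and what look of the transition state belong to the step `C/[N:2]=[N+:9](\C)[N-:7]C(=O)C(F)(F)F.C=CC[CH:6]=[CH2:3]>>C=CC[C@H:6]1[N:7](C(=O)C(F)(F)F)[N:9](C)[N:2](C)[CH2:3]1`?

The forecaster could see no number of the calculation; it could see the structures, the bonds that change, the level and the medium.

The step drawn here, read from left to right, is a 1,3-dipolar cycloaddition of an azimine to an alkene.

Partner A is `C/[N:2]=[N+:9](\C)[N-:7]C(=O)C(F)(F)F`, which bears N2, N7 and N9, and partner B is `C=CC[CH:6]=[CH2:3]`, which bears C3 and C6.

Reading partner A from its left end, N2 carries a methyl group and a double bond to N9. N9 carries the second methyl group and a formal positive charge, and N7, joined to N9, carries a formal negative charge and the trifluoroacetyl group. In partner B the reacting double bond is C3-C6: C3 is a methylene end and C6 bears the allyl chain, while the second double bond of the molecule stays as drawn in the product. Two bonds form, N2-C3 and N7-C6, and they close a five-membered ring of N2, N9, N7, C6 and C3. C3-C6 drops to a single bond, and so does N2-N9.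

The forecaster reasoned that the negative charge on N7 would spread into the carbonyl of the trifluoroacetyl group and that this would damp the nucleophilicity of that nitrogen. It expected an alkene without activation and without polarisation, and it concluded that a strong donor-acceptor match would be missing. The step should then rest on the intrinsic reactivity of the nitrogen dipole. The forecaster expected the loss of translational and rotational freedom in a bimolecular step to add an entropic cost to the free-energy barrier. The forecaster inferred its figure for the barrier from these points.

The forecaster argued that bonding to the terminal carbon C3 would be easy and that it would pair with the more electrophilic methylated N2. N2-C3 was thought to be the shorter forming bond. N7-C6 should be the longer one because it would join the acyl-deadened nitrogen to the substituted carbon. The overall step was expected to be exergonic, with two new bonds forming from one pi bond and one dipole. The forecaster concluded that the transition state would be central.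

Now to the calculation. The path runs in one stage, and its saddle point has a single imaginary frequency of 376i cm-1. N2-C3 makes up 62% of the stretching of the two forming bonds in the imaginary mode, and N7-C6 makes up 38% of the stretching of the two forming bonds in the imaginary mode.

The first question for the geometry is the bond to the methylene end. The optimised structure has an N2-C3 distance of 2.01 Å at the transition state, and the forecast of 2.15 Å for N2-C3 came out 0.14 Å too long, which counts as a hit. The next question is the bond to the carbon with the allyl chain. Here the optimised saddle point shows an N7-C6 distance of 2.30 Å; the forecast of 2.35 Å for N7-C6 came out 0.05 Å too long, which counts as a hit. The finished ring has an N2-C3 distance of 1.46 Å at the product end of the path and an N7-C6 distance of 1.49 Å.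

The charges are IAO charges and the bond orders are of Wiberg's kind, in the IAO basis, at B3LYP-D3(BJ)/def2-SVP. The two forming bonds show an N2-C3 bond order of 0.46 at the transition state and an N7-C6 bond order of 0.30. The bonds of the starting molecules show an N2-N9 bond order of 1.30, a C3-C6 bond order of 1.47 and an N9-N7 bond order of 1.17. Counted between the ends of the path, N2-C3 stands at 46% of its change in bond order, and N7-C6 stands at 32% of its change in bond order. The two forming bonds have made 39% of their change in bond order on average. As to the look of the transition state, the blind forecast that the transition state would be central does not hold: the transition state is early.

Between the partners, partner A has taken up 0.13 e of charge at the transition state, and partner B has given up 0.13 e of charge at the transition state.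

What remains is the energy. For that, energies are given in free energy (low modes after Grimme, 1 M) at ωB97M-V/def2-TZVP//B3LYP-D3(BJ)/def2-SVP in the gas phase, unless something else is named, and a barrier is counted from the separated molecules. Shaping the two molecules costs energy: the electronic distortion energy of partner B at B3LYP-D3(BJ)/def2-SVP in the gas phase, 8.6 kcal/mol, is smaller than that of partner A, 16.1 kcal/mol. The structure at the saddle point also has an electronic interaction energy of -20.7 kcal/mol between the two distorted partners at the transition state at B3LYP-D3(BJ)/def2-SVP in the gas phase. Over the whole step the calculation arrives at a -27.7 kcal/mol reaction energy in free energy (low modes after Grimme, 1 M) between the separate, relaxed molecules of the two sides at ωB97M-V/def2-TZVP//B3LYP-D3(BJ)/def2-SVP in the gas phase. In electronic terms the path has a barrier in electronic energy above the separated molecules at B3LYP-D3(BJ)/def2-SVP in the gas phase that comes to 4.1 kcal/mol. The quantity asked for in the question is a barrier in free energy (low modes after Grimme, 1 M) above the separated molecules at ωB97M-V/def2-TZVP//B3LYP-D3(BJ)/def2-SVP in the gas phase that comes to 26.3 kcal/mol, and the blind forecast of 24.0 kcal/mol for the barrier in free energy (low modes after Grimme, 1 M) above the separated molecules at ωB97M-V/def2-TZVP//B3LYP-D3(BJ)/def2-SVP in the gas phase came out 2.3 kcal/mol too low.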